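Question: for the rearrangement `C[N:1]([N:6]=O)[O:8][CH3:3]>>C[N:1]([N+:6](=O)[CH3:3])[O-:8]`, say where on the path the transition state lies, how high the barrier is, and in what order the bonds change.

Start with what the drawn structures show. In the reactant `[CH3:3][O:8][N:1](C)[N:6]=O` the nitrogen N1 carries three groups: a methyl group, the nitroso nitrogen N6 with its doubly bonded oxygen, and the oxygen O8. O8 in turn carries the methyl carbon C3, so N1 bears a methoxy group. C3 and N6 are not bonded to each other; the chain between them runs through O8 and N1. In the product `C[N:1]([O-:8])[N+:6]([CH3:3])=O` the methyl carbon C3 sits on N6. N6 now has a formal positive charge and keeps its doubly bonded oxygen and its link to N1. O8 stays on N1, has no carbon on it and is drawn with a formal negative charge. The other methyl group on N1 is the same on both sides.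

Two bonds therefore have to be named. C3-O8 breaks, and C3-N6 forms. The methyl group moves from the oxygen to the nitrogen within one molecule, and no atom leaves or enters.

What remains open is this. Where in the stretch of bond changes does the highest point lie? How long are the two bonds to C3 there, and how strong is each? Does the carbon let go of O8 and take hold of N6 at the same pace, or does one of these changes go ahead of the other? And how high is the barrier?

Two conventions are needed to read the answers. On the bonds, by bond order is meant the Wiberg bond order in the IAO basis, by charge the IAO charge. On the energies, unless something else is named, an energy here is an electronic energy at B3LYP-D3(BJ)/def2-SVP in the gas phase, and a barrier is counted from the minimum at the reactant end of the path.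

Now follow the methyl carbon along the path and look at its distance to each of its two partners at the summit. The calculation finds that at 43% of the stretch of the path in which the bonds change the electronic energy at B3LYP-D3(BJ)/def2-SVP in the gas phase is 49.3 kcal/mol above the minimum at the reactant end of the path, with C3-N6 at 2.16 Å (bond order 0.35), C3-O8 at 2.08 Å (0.40). This point is the saddle point itself, as the transition state comes at 43% of the stretch of the path in which the bonds change.

The height of the climb comes out as a barrier of 49.3 kcal/mol in electronic energy above the minimum at the reactant end of the path at B3LYP-D3(BJ)/def2-SVP in the gas phase. A single-point energy on the same geometries yields a barrier of 55.3 kcal/mol in electronic energy above the minimum at the reactant end of the path at ωB97M-V/def2-TZVP//B3LYP-D3(BJ)/def2-SVP in the gas phase.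

Beyond the summit the thing to look at is again C3 and its two partners, now on the product side of the path. There, at 75% of the stretch of the path in which the bonds change the electronic energy at B3LYP-D3(BJ)/def2-SVP in the gas phase is 30.7 kcal/mol above the minimum at the reactant end of the path, with C3-N6 at 1.90 Å (bond order 0.67), C3-O8 at 2.33 Å (0.08).

That leaves the question of sequence, which is settled by following the two bond orders over the whole stretch. As for the order of the two changes, along the path C3-N6 lags behind C3-O8.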